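`CC(C)(C)[N+:6](=[CH2:5])[O-:9].Br[C:1]#[CH:8]`

Notes to self on one swapped group. The dipole is `[CH2:5]=[N+:6]([O-:9])C(C)(C)C`: a tert-butyl group sits on N6, C5 is a bare methylene end, and O9 is the oxygen end, with a formal plus charge on N6 and a formal minus charge on O9. Its partner is a terminal alkyne, and the one thing that varies is the group on C1: bromo in `[CH:8]#[C:1]Br`, methyl in `[CH:8]#[C:1]C`. That group sits directly on a reacting atom. C8, its neighbour along the triple bond, bears a hydrogen and is also a reacting atom. The bromo case in full: `CC(C)(C)[N+:6](=[CH2:5])[O-:9].Br[C:1]#[CH:8]>>CC(C)(C)[N:6]1[CH2:5][CH:8]=[C:1](Br)[O:9]1`. As drawn, C5-C8 and O9-C1 form, C5-N6 drops to a single bond, and C8-C1 goes from triple to double. The reacting atoms form a ring of five atoms at the transition state.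

The forecaster mistook C5 for the nucleophilic end of the dipole, which in a nitrone is the oxygen, and on that premise it thought that the demand at C8 would matter most. It reasoned that methyl would act as a weak donor and would give that attack no help. It thought that bromine would pull electron density away inductively and would lower the empty orbital of the alkyne. The forecaster argued that bromine would also leave C8 as the poorer terminus. The bromo alkyne should also bend toward the transition state at a smaller distortion cost. The forecaster concluded that the bromo member would have the lower barrier, and it reasoned that these two effects would set the size of the gap.

Barriers are counted from the separated molecules; unless something else is named they are given in electronic energy, in the gas phase, at ωB97M-V/def2-TZVP//B3LYP-D3(BJ)/def2-SVP. On the direction, the blind forecast that the bromo member would have the lower barrier holds: the barrier in electronic energy above the separated molecules at ωB97M-V/def2-TZVP//B3LYP-D3(BJ)/def2-SVP in the gas phase for the bromo member, 11.7 kcal/mol, is lower than that for the methyl member, 13.3 kcal/mol. The blind forecast of 2.5 kcal/mol for the gap by which the bromo member would lie below the other, both barriers taken in electronic energy above the separated molecules at ωB97M-V/def2-TZVP//B3LYP-D3(BJ)/def2-SVP in the gas phase, came out 0.9 kcal/mol too large, which counts as a hit. From one member to the other, the barrier in electronic energy above the separated molecules at ωB97M-V/def2-TZVP//B3LYP-D3(BJ)/def2-SVP in the gas phase of the bromo member lies 1.6 kcal/mol below that of the methyl member.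

Now the two transition states, bond by bond. By bond order is meant the Wiberg bond order in the IAO basis, at B3LYP-D3(BJ)/def2-SVP. Take the new bond at C8, the neighbour of the varied position: the share of its change in bond order that C5-C8 has made at the transition state of the bromo member, 31%, is smaller than that at the transition state of the methyl member, 37%. Then the new bond at C1 itself: the two members are about the same in the mean share of their change in bond order that the two forming bonds have made and the share of its change in bond order that O9-C1 has made, all at the transition state. How evenly do the two forming bonds change? The synchronicity at the transition state of the methyl member, 0.85, is smaller than that at the transition state of the bromo member, 0.91. And where on the path do these saddle points sit? The transition state is early in both members.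

The step ends in the five-membered rings `CC(C)(C)N1CC=C(Br)O1` and `CC1=CCN(C(C)(C)C)O1`. For the whole step, the reaction energy in electronic energy between the separate, relaxed molecules of the two sides at ωB97M-V/def2-TZVP//B3LYP-D3(BJ)/def2-SVP in the gas phase for the bromo member, -54.6 kcal/mol, is lower than that for the methyl member, -50.6 kcal/mol. To close, a second pair of barriers: the barrier in electronic energy above the separated molecules at B3LYP-D3(BJ)/def2-SVP in the gas phase for the bromo member, 7.3 kcal/mol, is lower than that for the methyl member, 8.5 kcal/mol.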